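I start with the bonds in `C[S@:5]([CH2:8][CH3:9])=[N:3]S(=O)(=O)c1ccccc1>>[CH2:9]=[CH2:8].C[S:5][NH:3]S(=O)(=O)c1ccccc1`. H9-N3 forms. H9-C9 breaks. C8-S5 breaks. C9-C8 rises to a double bond. S5-N3 drops to a single bond. On the left, S5 carries a methyl group, an ethyl chain through C8, and N3. N3 carries the phenylsulfonyl group. H9 sits on C9. On the right, the former H9 sits on N3, and S5 keeps its methyl group and N3. C8 and C9 leave as a separate molecule. As drawn, from left to right, this step is a syn elimination of a sulfilimine over five centres, the nitrogen taking the beta hydrogen, giving an alkene and a sulfenamide.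

Now the levels. The saddle point and the minima on both sides were optimised at B3LYP-D3(BJ)/def2-SVP. Every other level is a single point on those structures. How high is the barrier at each level? What does each move away from the geometry's own level do to it? I fix the convention now: barriers are counted from the reactant at its lowest located minimum; unless something else is named they are given in electronic energy, in the gas phase, at B3LYP-D3(BJ)/def2-SVP.

I take the shifts in order. First I keep the method's name and change the basis set. Going from B3LYP-D3(BJ)/def2-SVP to B3LYP-D3(BJ)/6-31G(d)//B3LYP-D3(BJ)/def2-SVP, in electronic energy in the gas phase, raises the barrier, counted from the reactant at its lowest located minimum, by 3.2 kcal/mol. One more basis set under that name. Going from B3LYP-D3(BJ)/def2-SVP to B3LYP-D3(BJ)/def2-TZVP//B3LYP-D3(BJ)/def2-SVP, in electronic energy in the gas phase, raises the barrier, counted from the reactant at its lowest located minimum, by 5.3 kcal/mol. Now I change the method's name and keep the geometry's own basis set. Going from B3LYP-D3(BJ)/def2-SVP to PBE0-D3(BJ)/def2-SVP//B3LYP-D3(BJ)/def2-SVP, in electronic energy in the gas phase, raises the barrier, counted from the reactant at its lowest located minimum, by 2.2 kcal/mol. I stay with that name and change the basis set. Going from B3LYP-D3(BJ)/def2-SVP to PBE0-D3(BJ)/def2-TZVP//B3LYP-D3(BJ)/def2-SVP, in electronic energy in the gas phase, raises the barrier, counted from the reactant at its lowest located minimum, by 7.8 kcal/mol. One name remains. Going from B3LYP-D3(BJ)/def2-SVP to ωB97X-D/def2-SVP//B3LYP-D3(BJ)/def2-SVP, in electronic energy in the gas phase, raises the barrier, counted from the reactant at its lowest located minimum, by 4.8 kcal/mol.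

Those were the shifts. Now I write down the barriers themselves, in the same order, with the geometry's own level at the head. Keeping the structures of the saddle point and of the minima on both sides as B3LYP-D3(BJ)/def2-SVP gave them, the barrier in electronic energy above the reactant at its lowest located minimum in the gas phase is 22.8 kcal/mol at B3LYP-D3(BJ)/def2-SVP, 26.0 kcal/mol at B3LYP-D3(BJ)/6-31G(d), 28.1 kcal/mol at B3LYP-D3(BJ)/def2-TZVP, 25.0 kcal/mol at PBE0-D3(BJ)/def2-SVP, 30.6 kcal/mol at PBE0-D3(BJ)/def2-TZVP and 27.6 kcal/mol at ωB97X-D/def2-SVP.

Next I turn to the two ends of the step. What separates the reactant from the alkene and the sulfenamide, each relaxed on its own? I begin with a reaction energy of 0.3 kcal/mol in electronic energy between the separate, relaxed molecules of the two sides at B3LYP-D3(BJ)/def2-SVP in the gas phase. The list goes on with a reaction energy of 3.9 kcal/mol in electronic energy between the separate, relaxed molecules of the two sides at B3LYP-D3(BJ)/6-31G(d)//B3LYP-D3(BJ)/def2-SVP in the gas phase. Then I note a reaction energy of 4.7 kcal/mol in electronic energy between the separate, relaxed molecules of the two sides at B3LYP-D3(BJ)/def2-TZVP//B3LYP-D3(BJ)/def2-SVP in the gas phase. I move to the next name and find a reaction energy of 5.2 kcal/mol in electronic energy between the separate, relaxed molecules of the two sides at PBE0-D3(BJ)/def2-SVP//B3LYP-D3(BJ)/def2-SVP in the gas phase. Its partner entry is a reaction energy of 10.5 kcal/mol in electronic energy between the separate, relaxed molecules of the two sides at PBE0-D3(BJ)/def2-TZVP//B3LYP-D3(BJ)/def2-SVP in the gas phase. I close the list with a reaction energy of -0.2 kcal/mol in electronic energy between the separate, relaxed molecules of the two sides at ωB97X-D/def2-SVP//B3LYP-D3(BJ)/def2-SVP in the gas phase.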